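Question: how high is the barrier for the fragmentation of `C=CCCC(=O)NC` into `O=C1CC1` and `C=CNC`, and what does the transition state look like?

The forecaster could see the drawn structures, the list of bonds that change, and the method and medium that were to be used. It could see no energy, no distance and no bond order from the calculation. The labelled reaction is `C=[CH:1][CH2:8]C[C:3](=O)[NH:6]C>>O=[C:3]1C[CH2:8]1.C=[CH:1][NH:6]C`. In the reactant the carbonyl carbon C3 carries the nitrogen N6, and the allylic methylene carbon C8 is joined to the vinyl carbon C1. Four bonds change. C8-C3 forms and closes a ring of three carbons that contains the carbonyl carbon. N6-C1 forms and puts the nitrogen on the vinyl group. C8-C1 breaks, and N6-C3 breaks. The four reacting atoms C1, C8, C3 and N6 make up a ring of four atoms at the transition state.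

The forecaster reasoned that a thermal exchange of sigma bonds across four centres would be a forbidden process. It reasoned that the transition state could only be reached through heavy distortion of the geometry and would have poor stabilising overlap. The forecaster argued that the amide would give up its stabilisation when N6 leaves C3, and that nothing would replace it. It thought that the small ring with its carbonyl carbon should be costly to close, and that the nitrogen on the alkene would repay only a small share of this. The forecaster concluded that the step should be strongly uphill, so the transition state should be late. For C8-C3 the forecaster expected a forming bond already far along, since it thought bond making at a carbonyl carbon would be advanced in a late transition state. For N6-C3 the forecaster expected a clear stretch beyond the normal length without complete cleavage, because it pictured the amide bond as the last thing to give way. The barrier was expected to be very high on account of the forbidden topology, the lost amide stabilisation and the closing of the small ring.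

Now the geometry. At the start the calculation gives C8-C1 measuring 1.50 Å at the reactant end of the path and N6-C3 measuring 1.37 Å. The saddle point shows C8-C3 at 2.24 Å and N6-C1 at 1.49 Å and C8-C1 at 2.25 Å and N6-C3 at 1.56 Å at the transition state. For comparison with the finished bonds, the calculation gives C8-C3 measuring 1.47 Å at the product end of the path and N6-C1 measuring 1.37 Å.

How far has each bond gone? On the terms used: the bond orders are of Wiberg's kind, in the IAO basis and the charges are IAO charges, at B3LYP-D3(BJ)/def2-SVP. For the two forming bonds, the bond order of N6-C1 at the transition state, 0.91, is larger than that of C8-C3, 0.17. For the two breaking bonds, the bond order of N6-C3 at the transition state, 0.78, is larger than that of C8-C1, 0.37. In terms of progress, N6-C1 stands at 76% of its change in bond order at the transition state, and C8-C1 stands at 65% of its change in bond order. For the two bonds at the carbonyl carbon, N6-C3 stands at 36% of its change in bond order, and C8-C3 stands at 17% of its change in bond order. Over all of them, the four forming and breaking bonds have made 48% of their change in bond order on average. As for the course of events, along the path the bonds change in one stage. Within it, along the path N6-C3 lags behind N6-C1, and along the path C8-C3 lags behind C8-C1. The charge on the migrating methylene carbon goes from -0.23 e on C8 at the reactant end of the path to -0.48 e on C8 at the transition state. For the nitrogen the calculation gives -0.33 e on N6 at the reactant end of the path and -0.10 e on N6 at the transition state.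

Now the energies. As a convention, barriers are counted from the minimum at the reactant end of the path; unless something else is named they are given in electronic energy, in the gas phase, at ωB97M-V/def2-TZVP//B3LYP-D3(BJ)/def2-SVP. The calculation gives a 98.8 kcal/mol barrier in electronic energy above the minimum at the reactant end of the path at ωB97M-V/def2-TZVP//B3LYP-D3(BJ)/def2-SVP in the gas phase. For the whole step it gives a reaction energy of 52.0 kcal/mol in electronic energy between the minima at the two ends of the path at ωB97M-V/def2-TZVP//B3LYP-D3(BJ)/def2-SVP in the gas phase.

The verdicts, item by item. On the barrier: the blind forecast of 76.0 kcal/mol for the barrier in electronic energy above the minimum at the reactant end of the path at ωB97M-V/def2-TZVP//B3LYP-D3(BJ)/def2-SVP in the gas phase came out 22.8 kcal/mol too low. On the position of the transition state: the blind forecast that the transition state would be late does not hold: the transition state is central. On the forming bond at the carbonyl carbon: the blind forecast of 2.08 Å for C8-C3 at the transition state came out 0.16 Å too short. On the amide bond: the forecast of 1.98 Å for N6-C3 came out 0.42 Å too long.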